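Which bonds have to be made and broken in `C[Si:4](C)(C)[O:3]/[CH:9]=[CH:1]\[CH:2]=[N:5]\C(F)F>>C[Si:4](C)(C)[N:5](C(F)F)/[CH:2]=[CH:1]\[CH:9]=[O:3]`? As drawn, from left to right, this step is a 1,5-shift of a silyl group from oxygen to nitrogen.

Start with the reactant. What do you see? A chain of five atoms runs O3, C9, C1, C2, N5, with silicon attached at the oxygen end. Si4 carries three methyl groups, and its fourth bond goes to O3. The other neighbour of O3 is C9. C9 is double-bonded to C1, and as drawn O3 and C2 stand cis across that double bond. C1 is joined to C2 by a single bond, and C2 is double-bonded to N5. C9, C1 and C2 each carry one hydrogen. What does N5 carry? Its one further substituent is a difluoromethyl group, a carbon with two fluorine atoms and one hydrogen, and as drawn that group stands trans to C1 across the double bond at N5. No atom in either molecule is drawn with a formal charge.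

So which bonds are they? N5-Si4 forms and O3-Si4 breaks. Does the chain itself lose any atom? No: its five atoms stay joined in the same sequence, and the changes within it are changes of bond order. C9-O3 rises to a double bond, and C2-C1 rises to a double bond. N5-C2 drops to a single bond, and C1-C9 drops to a single bond.

What is new in the product? N5 now bears silicon, with three single bonds in all, and O3 is now the doubly bonded oxygen of an aldehyde group at C9. Across the new double bond between C2 and C1, N5 and C9 stand cis.

In this class one molecule passes through the saddle point; level, geometries and harmonic frequencies: B3LYP-D3(BJ)/def2-SVP; an ideal gas, 298.15 K, 1 atm; barriers count from the reactant at its lowest located minimum. A Gibbs free energy of activation adds to the electronic barrier the changes in zero-point energy, thermal enthalpy and, times minus the temperature, entropy. The barrier goes from 12.7 kcal/mol in electronic energy to 15.6 kcal/mol in free energy: by +2.9 kcal/mol. By itself the entropy term is +3.4 kcal/mol: on one molecule's way to the saddle point, translation and nearly all rotation stay as they were. Over 46 counted reactions of the class: a median of +2.3 kcal/mol, +1.7 kcal/mol to +3.6 kcal/mol for four in five; here it lies inside that range. What to try on a further reaction of the class: add 2.3 kcal/mol, allow a margin of 1.3 kcal/mol; at least four cases in five stayed inside that. 12.7 kcal/mol plus 2.3 kcal/mol makes 15.0 kcal/mol; computed: 15.6 kcal/mol; the gap, 0.6 kcal/mol, lies inside the margin.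

How often such an estimate holds was counted on some computed cases of the class; for further cases it may hold less often.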